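Which groups sit on or next to the reacting atoms? Read from the drawing, a chlorine sits on one reacting carbon and a carbonyl group sits on another: `Cl[C:9]#[N+:5][O-:8].O=C(C1CC1)[CH:7]=[CH2:1]>>O=C(C1CC1)[C@@H:7]1[C:9](Cl)=[N:5][O:8][CH2:1]1`. The step drawn here, read from left to right, is a 1,3-dipolar cycloaddition of a nitrile oxide to an alkene.

What is each molecule? In `[O-:8][N+:5]#[C:9]Cl`, C9 carries the chlorine and a triple bond to N5, and N5 carries O8 through a single bond. N5 has a formal positive charge and O8 a formal negative charge.

The other molecule, `[CH2:1]=[CH:7]C(=O)C1CC1`, is a ketone. Its carbonyl carbon is joined to a three-membered carbon ring on one side and to C7 on the other. C7 bears one hydrogen and a double bond to C1, a methylene end. The carbonyl group and the three-membered ring are drawn alike on both sides of the reaction.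

Which bonds change? Two bonds form. C9-C7 joins the chlorine-bearing carbon to the alkene carbon that carries the carbonyl group, and O8-C1 joins the oxygen to the methylene end. C9-N5 drops from a triple to a double bond, and C7-C1 drops to a single bond.

What is new in the product? `O=C(C1CC1)[C@H:7]1[CH2:1][O:8][N:5]=[C:9]1Cl` holds a new five-membered ring, running C7, C9, N5, O8, C1 and back to C7. It carries no formal charges. C9 now bears the chlorine and the double bond to N5, and C7 bears its hydrogen, the carbonyl group and a drawn stereocentre.

What shape does the step have at its saddle point? In the calculation the reacting atoms form a ring of five atoms there, and the carbonyl group is s-cis to the reacting C7-C1 double bond.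

Electronic energies in the gas phase, barriers from the complex of the two partners; both levels on geometries from B3LYP-D3(BJ)/def2-SVP. From the separated molecules this step's barrier at B3LYP-D3(BJ)/def2-SVP reads 1.9 kcal/mol; they first bind to a complex 7.0 kcal/mol below them, and from that complex the barriers here are counted. Keep basis-set superposition in mind: with a double-zeta basis, partners that sit close use each other's basis functions, so the complex and the saddle point both come out a few kcal/mol too low relative to the separated molecules.

From B3LYP-D3(BJ)/def2-SVP to B3LYP-D3(BJ)/def2-TZVP this step's barrier goes from 8.9 kcal/mol to 9.0 kcal/mol: by +0.1 kcal/mol. The class's own record, 1,474 steps computed alike: a median move of +0.7 kcal/mol, eight of ten from +0.1 kcal/mol to +1.2 kcal/mol: this step lies at the lower edge of that span. The barrier at B3LYP-D3(BJ)/def2-SVP with the class's median added came within 0.6 kcal/mol of the barrier at B3LYP-D3(BJ)/def2-TZVP in eight of ten or more of these steps: allow for as much on a next step of the class. For this step the sum is 9.6 kcal/mol and the barrier at B3LYP-D3(BJ)/def2-TZVP 9.0 kcal/mol: 0.6 kcal/mol apart, within the allowance; taken as it is, the barrier at B3LYP-D3(BJ)/def2-SVP misses that at B3LYP-D3(BJ)/def2-TZVP by 0.1 kcal/mol; this step is itself among the 1,474 steps counted.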